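`FC(F)(F)[C:9]([CH:5]=[CH2:4])=[CH2:1].O=C1C=CC(=O)[CH:6]=[C:2]1Br>>O=C1C=CC(=O)[C@H:6]2[CH2:1][C:9](C(F)(F)F)=[CH:5][CH2:4][C@@:2]12Br`

`Cl[C:9]([CH:5]=[CH2:4])=[CH2:1].O=C1C=CC(=O)[CH:6]=[C:2]1Br>>O=C1C=CC(=O)[C@H:6]2[CH2:1][C:9](Cl)=[CH:5][CH2:4][C@@:2]12Br`

Each of the two reactions drawn here, read from left to right, is a Diels-Alder reaction.

The dienophile is the same in both: a bromobenzoquinone, a six-membered ring with two ketone carbonyls and two ring alkenes. One alkene carries two hydrogens and plays no part in the drawn change. The other joins C2 and C6, with the bromine on C2 and a hydrogen on C6. The diene has the same four-carbon frame in both. C1 and C4 are its methylene ends, and C5 and C9 are its inner carbons.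

Two bonds form in each reaction: C4-C2 forms, and C1-C6 forms. These tie the two methylene ends of the diene to the quinone alkene. No bond breaks. C2-C6 drops to a single bond, as do C9-C1 and C4-C5, while C5-C9 rises to a double bond.

The one change sits on C9. The trifluoromethyl member has a trifluoromethyl group there, and the chloro member has a chlorine atom. C9 gains neither of the new bonds, but it is bonded directly to C1, an atom that gains one.

Each product has two fused six-membered rings. The new ring holds C1, C9, C5, C4, C2 and C6, and it shares C2 and C6 with the quinone ring, which keeps both carbonyls and its remaining alkene. The bromine ends up on the ring-fusion carbon C2, and the changed group stays on C9, now an alkene carbon of the new ring.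

Every barrier below is an electronic energy at B3LYP-D3(BJ)/def2-SVP; for either member a barrier is the height above the separated molecules; the energies in both media rest on the geometries optimised in the gas phase; two barriers that lie 1.0 kcal/mol or less apart count as too close to call. Each member's transition state is the exo one; the endo paths are not compared here.

For the trifluoromethyl member the barrier in the gas phase is 9.9 kcal/mol, for the chloro member it is 11.1 kcal/mol; the gap is 1.2 kcal/mol, and the lower barrier is the trifluoromethyl member's.

The barriers in a conductor-like polarizable continuum model of toluene are 9.3 kcal/mol for the trifluoromethyl member and 10.5 kcal/mol for the chloro member; between the two lies a gap of 1.2 kcal/mol, the trifluoromethyl member being the lower.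

Set against the gas phase, the conductor-like model of toluene moves the trifluoromethyl member's barrier by -0.6 kcal/mol and the chloro member's by -0.6 kcal/mol: taken as the chloro member's barrier less the trifluoromethyl member's, the gap is +1.2 kcal/mol before the change and after, the same to the tenth.

Over 3,493 counted pairs, made of 3,736 reactions of this class, the sizes of the moves have these medians: 0.4 kcal/mol for a barrier, 0.2 kcal/mol for a gap; for eight of ten gaps the move is 0.5 kcal/mol or less; 2,041 of the pairs have a gap that is called in the gas phase: in the conductor-like model of toluene the order is kept in 1,891 of these, turned round in none and too close to call in 150; this pair is one of those counted.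

When a further pair of the class is taken up, the gap in the gas phase carries over to the conductor-like model of toluene as it is, within 0.5 kcal/mol in eight cases of ten; against a gap's 0.2 kcal/mol, a barrier's own median move is 0.4 kcal/mol: twice as much or more; the 0.5 kcal/mol comes from the spread of the gaps' moves and says nothing of the error of the continuum model.

This pair's gap moves by 0.0 kcal/mol, within the allowance of 0.5 kcal/mol; the order of the two holds, with the trifluoromethyl member the lower in the gas phase as in the conductor-like model of toluene.

How often such an estimate holds was counted on some computed cases of the class; for further cases it may hold less often.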